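`C/[CH:8]=[CH:7]/[CH:9]=[CH:1]/C.COC(=O)OC[CH:3]=[O:4]`

The question is how high the barrier of this step stands, and how that number depends on where it is counted from and at which level. Each end of the diene `C/[CH:8]=[CH:7]/[CH:9]=[CH:1]/C`, C1 and C8, carries a methyl group, while C3, the carbonyl carbon of the aldehyde `COC(=O)OCC=O`, carries a hydrogen and a methylene group bearing the carbonate. The step as drawn is `C/[CH:8]=[CH:7]/[CH:9]=[CH:1]/C.COC(=O)OC[CH:3]=[O:4]>>COC(=O)OC[C@@H:3]1[C@H:8](C)[CH:7]=[CH:9][C@H:1](C)[O:4]1`. Reading the drawing, C8-C3 and C1-O4 form as new bonds, C3-O4 drops to a single bond, C8-C7 and C9-C1 drop to single bonds, and C7-C9 rises to a double bond. The product holds a ring of six atoms that includes O4. The step drawn here, read from left to right, is a hetero-Diels-Alder reaction of a diene with a heterodienophile.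

From the structures one would expect the two methyl groups to add to the cost of closing the ring. The forecaster reasoned that the carbonate-bearing chain should help the carbonyl group only a little. The forecaster argued that a carbonyl partner should react less readily than an alkene because its strong double bond and weak overlap at the forming carbon-oxygen bond should cost energy. The forecaster reasoned that two pi bonds would give way to two new single bonds and that one of them would be a strong carbon-oxygen bond. It argued that the lost carbonyl pi bond and the groups on the new ring should keep the energy released below that of an all-carbon case.

For the calculation, unless something else is named, barriers are counted from the separated molecules and given in electronic energy, in the gas phase, at ωB97M-V/def2-TZVP//B3LYP-D3(BJ)/def2-SVP. The saddle point then comes out with a barrier of 20.5 kcal/mol in electronic energy above the separated molecules at ωB97M-V/def2-TZVP//B3LYP-D3(BJ)/def2-SVP in the gas phase. Set against that figure, the blind forecast of 27.0 kcal/mol for the barrier in electronic energy above the separated molecules at ωB97M-V/def2-TZVP//B3LYP-D3(BJ)/def2-SVP in the gas phase was 6.5 kcal/mol too high.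

The separated molecules are one zero, and the complex of the two partners is another. The same saddle point has a barrier of 23.5 kcal/mol in electronic energy above the complex of the two partners at ωB97M-V/def2-TZVP//B3LYP-D3(BJ)/def2-SVP in the gas phase. The two zeros also stand apart at the level of the geometries. Counted from the complex of the two partners the barrier in electronic energy at B3LYP-D3(BJ)/def2-SVP in the gas phase is 5.3 kcal/mol higher than counted from the separated molecules. The depth of the complex is no sharp number here: in a double-zeta basis close partners borrow each other's basis functions, and that lowers both the complex and the transition state by a few kcal/mol against the separated molecules.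

The next question is the level of theory, on one unchanged set of structures. On the geometries optimised at B3LYP-D3(BJ)/def2-SVP, the saddle point's and those of the minima on both sides, the barrier in electronic energy above the separated molecules in the gas phase comes to 14.3 kcal/mol at B3LYP-D3(BJ)/def2-SVP, 19.3 kcal/mol at M06-2X/6-311+G(d,p), 17.0 kcal/mol at PBE0-D3(BJ)/def2-TZVP, 20.1 kcal/mol at ωB97X-D/6-311+G(d,p) and 20.5 kcal/mol at ωB97M-V/def2-TZVP. Taking the geometry's own level as the reference, in electronic energy in the gas phase, the change from B3LYP-D3(BJ)/def2-SVP to PBE0-D3(BJ)/def2-TZVP//B3LYP-D3(BJ)/def2-SVP raises the barrier, counted from the separated molecules, by 2.7 kcal/mol. With the same reference, in electronic energy in the gas phase, the change from B3LYP-D3(BJ)/def2-SVP to M06-2X/6-311+G(d,p)//B3LYP-D3(BJ)/def2-SVP raises the barrier, counted from the separated molecules, by 5.0 kcal/mol, and in electronic energy in the gas phase, the change from B3LYP-D3(BJ)/def2-SVP to ωB97X-D/6-311+G(d,p)//B3LYP-D3(BJ)/def2-SVP raises the barrier, counted from the separated molecules, by 5.8 kcal/mol.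

The path closes with a reaction energy of -20.2 kcal/mol in electronic energy between the minima at the two ends of the path at ωB97M-V/def2-TZVP//B3LYP-D3(BJ)/def2-SVP in the gas phase. Next comes a reaction energy of -18.0 kcal/mol in electronic energy between the minima at the two ends of the path at B3LYP-D3(BJ)/def2-SVP in the gas phase. Then comes a reaction energy of -29.2 kcal/mol in electronic energy between the separate, relaxed molecules of the two sides at ωB97M-V/def2-TZVP//B3LYP-D3(BJ)/def2-SVP in the gas phase. The blind forecast of -16.0 kcal/mol for the reaction energy in electronic energy between the separate, relaxed molecules of the two sides at ωB97M-V/def2-TZVP//B3LYP-D3(BJ)/def2-SVP in the gas phase was 13.2 kcal/mol too high.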